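What does the step `c1(F)cc2nc(N(C[N:2]3CCN(S(=O)(=O)C)CC3)[C@H]3C[C@H]4C[C@@]4(c4cc(ccc4)C#N)CC3)[nH]c2cc1F.[CH2:6](C=C)[Br:4]>>Fc1cc2c([nH]c(n2)N([C@H]2C[C@H]3C[C@]3(CC2)c2cccc(C#N)c2)C[N+:2]2(CCN(CC2)S(=O)(C)=O)[CH2:6]C=C)cc1F.[Br-:4]` change at its reacting atoms, what does its transition state look like, and how high is its barrier?

N2-C6 forms and C6-Br4 breaks, and these two bonds are the only ones that change. The change drawn is a substitution of halide by a tertiary amine. In the substrate, N2 is a ring nitrogen bonded to two ring carbons and to a methylene group, which links it to an amine nitrogen bearing a difluorinated benzimidazole. The ring has six atoms, and its second nitrogen carries the methylsulfonyl group. In the allyl bromide, C6 is a methylene carbon bonded to Br4 and to a vinyl group. In the product, N2 bears four carbons and a formal positive charge, and Br4 is a bromide ion.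

How long are the two bonds at the transition state? The computed structures have C6-Br4 of length 1.96 Å at the path's start and N2-C6 at 1.52 Å in the path's last minimum. The saddle point shows 1.95 Å for N2-C6 and 2.60 Å for C6-Br4 at the transition state.

How far has each bond changed in that structure? Here the charges and the Wiberg bond orders stem from GFN2-xTB. The calculation returns N2-C6 with a bond order of 0.36 at the transition state and C6-Br4 with a bond order of 0.44.

Which partner gives charge to the other? The substrate has given up charge at the transition state, and the allyl bromide has taken up charge at the transition state.

How high is the barrier? Both geometries and energies were computed with OrbMol v2, which is a neural network potential. The measure is gas-phase free energy (low modes treated after Grimme, 298 K, 1 atm), from the separated molecules, unless noted. The step comes out with a 43.0 kcal/mol barrier. One initial conformer stands behind the barrier. The potential was fitted to ωB97M-V in def2-TZVPD.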